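`CC(C)C/[C:2](=[CH:9]/[O:8][C:5](C)=O)[C:3](C)=[O:6]>>CC(C)C/[C:2]([CH:9]=[O:8])=[C:3](\C)[O:6][C:5](C)=O`

`C[C:5](=O)[O:8]/[CH:9]=[C:2](/c1ccncc1)[C:3](C)=[O:6]>>C[C:5](=O)[O:6]/[C:3](C)=[C:2](/c1ccncc1)[CH:9]=[O:8]`

The two reactions drawn here belong to one class: read from left to right, each is a 1,5-shift of an acyl group between the two oxygens of an enol ester of a 1,3-dicarbonyl compound.

The two reactants differ at one position, the group on C2: an isobutyl group in the isobutyl member, a 4-pyridyl group in the 4-pyridyl member. Everything else in the two drawings carries the same atoms and the same labels. Each reactant is an enol ester: C9 bears one hydrogen, is double-bonded to C2 and carries O8, and O8 bears the acetyl group whose carbonyl carbon is C5. C2 is also bonded to C3, the carbonyl carbon of a methyl ketone, with O6 as its oxygen. The acetyl group shifts between the two ends of the chain of atoms O6, C3, C2, C9 and O8. In both reactions O6-C5 forms and O8-C5 breaks. C3-C2 rises to a double bond, C2-C9 drops to a single bond, C9-O8 rises to a double bond and O6-C3 drops to a single bond. The isobutyl group is attached through its methylene carbon, the 4-pyridyl group through the ring carbon para to the ring nitrogen. C2 carries that group on both sides of the arrow and is the middle atom of the chain: no bond to C2 forms or breaks, and it stands two bonds from O6 and from O8, the atoms that exchange the acetyl group. Each product is again an enol ester, with the acetyl group on O6 and C3 as its enol carbon, and C9 is now an aldehyde carbon.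

For either member a barrier is the height above the reactant at its lowest located minimum; the kind of energy and the medium stay the same throughout: electronic energy, in the gas phase; no structure is optimised anew for either level: the geometries are those of B3LYP-D3(BJ)/def2-SVP; no lower barrier is named where the two lie within 1.0 kcal/mol. For the isobutyl member the barrier at B3LYP-D3(BJ)/def2-SVP is 16.6 kcal/mol, for the 4-pyridyl member it is 15.6 kcal/mol: the two lie 1.0 kcal/mol apart, too close to call. The barriers at ωB97M-V/def2-TZVP are 18.6 kcal/mol for the isobutyl member and 17.4 kcal/mol for the 4-pyridyl member; the gap is 1.2 kcal/mol, and the lower barrier is the 4-pyridyl member's. The isobutyl member's barrier moves by +2.0 kcal/mol from B3LYP-D3(BJ)/def2-SVP to ωB97M-V/def2-TZVP, the 4-pyridyl member's by +1.8 kcal/mol; the gap between the two, counted as the 4-pyridyl member's barrier less the isobutyl member's, changes from -1.0 kcal/mol to -1.2 kcal/mol, by 0.2 kcal/mol. Taking the counted pairs of the class together, 311 pairs of 235 reactions, 1.9 kcal/mol is the median size of a barrier's move and 0.4 kcal/mol that of a gap's; eight of ten gaps move by 0.8 kcal/mol or less; of the 175 pairs whose gap is called at B3LYP-D3(BJ)/def2-SVP, the order is kept at ωB97M-V/def2-TZVP by 146, turned round by none and too close to call for 29; this pair is one of those counted. With a further pair of the class in view, the gap at ωB97M-V/def2-TZVP is estimated as the gap at B3LYP-D3(BJ)/def2-SVP, plus or minus 0.8 kcal/mol in eight cases of ten; against a gap's 0.4 kcal/mol, a barrier's own median move is 1.9 kcal/mol: twice as much or more; these numbers leave aside how near either level comes to the truth. With 0.2 kcal/mol, the move of this pair's gap lies within the 0.8 kcal/mol that eight of ten keep; too close to call at B3LYP-D3(BJ)/def2-SVP, the pair's order is called at ωB97M-V/def2-TZVP: the 4-pyridyl member has the lower barrier.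

How often such an estimate holds was counted on some computed cases of the class; for further cases it may hold less often.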